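Two molecules meet: the alkyne `CC(C)(C(=O)C(F)(F)F)[C:9]#[CH:5]` and the small sulfur compound `C[S:3][OH:1]`. The labels hold the whole fork. C5 is the terminal alkyne carbon and carries a hydrogen of its own. C9 is the inner alkyne carbon and is joined to a quaternary carbon that bears two methyl groups and a trifluoroacetyl group. In the other molecule, S3 bears a methyl group and O1, and O1 bears H1.

What differs between the paths is which alkyne carbon takes which atom. On the sulfur at less substituted carbon path the reaction is drawn as `CC(C)(C(=O)C(F)(F)F)[C:9]#[CH:5].C[S:3][OH:1]>>CC(C)(C(=O)C(F)(F)F)/[CH:9]=[CH:5]/[S@@:3](C)=[O:1]`. Here C5-S3 forms, C9-H1 forms and O1-H1 breaks. S3 ends on the terminal carbon, and C9 keeps the quaternary carbon and gains H1. On the sulfur at more substituted carbon path the reaction is drawn as `CC(C)(C(=O)C(F)(F)F)[C:9]#[CH:5].C[S:3][OH:1]>>CC(C)(C(=O)C(F)(F)F)[C:9](=[CH2:5])[S@:3](C)=[O:1]`. Here C9-S3 forms, C5-H1 forms and O1-H1 breaks. C9 ends up holding both S3 and the quaternary carbon, and C5 becomes a methylene end.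

Each path makes two bonds and breaks one. In both products O1 stays on S3, by a sulfur-oxygen bond drawn double, and the triple bond of the alkyne is drawn double. Three questions stay open. How far have the changing bonds come at each transition state? How high is each barrier? And in what do the two transition states differ?

By bond order is meant the Wiberg bond order in the IAO basis, by charge the IAO charge, at B3LYP-D3(BJ)/def2-SVP. Take the sulfur at less substituted carbon path. The optimised structure has C9-H1 at 1.52 Å and C5-S3 at 2.31 Å and O1-H1 at 1.12 Å at the transition state of the sulfur at less substituted carbon path. The rival saddle point, with the two carbons in exchanged roles, has C5-H1 at 1.47 Å and C9-S3 at 2.38 Å and O1-H1 at 1.14 Å at the transition state of the sulfur at more substituted carbon path.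

How high do these two saddle points stand? Unless the sentence names something else, read every energy as electronic energy at ωB97M-V/def2-TZVP on geometries from B3LYP-D3(BJ)/def2-SVP in the gas phase and every barrier as measured from the separated molecules. In the calculation, from the sulfur at less substituted carbon path to the sulfur at more substituted carbon path the barrier in electronic energy above the separated molecules at ωB97M-V/def2-TZVP//B3LYP-D3(BJ)/def2-SVP in the gas phase goes down by 1.9 kcal/mol, from 12.6 kcal/mol to 10.7 kcal/mol. On these two barriers, the sulfur at more substituted carbon path is favoured over the sulfur at less substituted carbon path, of the paths computed.

Do the product sides stand apart in energy? The reaction energy in electronic energy between the separate, relaxed molecules of the two sides at ωB97M-V/def2-TZVP//B3LYP-D3(BJ)/def2-SVP in the gas phase on the sulfur at less substituted carbon path, -32.1 kcal/mol, and that on the sulfur at more substituted carbon path, -31.8 kcal/mol, are about the same.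

Where, then, do the two saddle points differ? Start with what they share: the two paths are about the same in the O1-H1 distance, the charge on O1 and the charge on H1, all at the transition state, and the transition state is early in both paths. The atom that arrives at carbon on both paths is S3. The charge on S3 at the transition state of the sulfur at less substituted carbon path, 0.66 e, is more positive than that at the transition state of the sulfur at more substituted carbon path, 0.62 e. The two alkyne carbons are the other atoms to look at, each named here by its role. For the carbon taking H1 and the carbon taking S3, the calculation has C9 with a charge of -0.19 e at the transition state of the sulfur at less substituted carbon path and C5 with a charge of -0.22 e. In the same two roles, the rival path has C5 with a charge of -0.35 e at the transition state of the sulfur at more substituted carbon path and C9 with a charge of -0.05 e.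

How do the changing bonds stand against one another at each saddle point? At the transition state of the sulfur at less substituted carbon path, C9-H1 is less advanced than C5-S3, and at the transition state of the sulfur at less substituted carbon path, C5-S3 is further along than O1-H1. The transfer of H1 has its own balance: O1-H1 and C9-H1 are about equally far along at the transition state of the sulfur at less substituted carbon path. The rival path shows the same kind of balance for its hydrogen: O1-H1 and C5-H1 are about equally far along at the transition state of the sulfur at more substituted carbon path.

A second pair of barriers remains: the barrier in electronic energy above the separated molecules at B3LYP-D3(BJ)/def2-SVP in the gas phase on the sulfur at less substituted carbon path, 6.4 kcal/mol, is higher than that on the sulfur at more substituted carbon path, 3.6 kcal/mol.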